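`C1C[N+:3]([O-:7])=[CH:2]C1.C/[CH:6]=[CH:8]/C=O`

The ring in which the bonds change has five atoms, C2, N3 and O7 from one molecule and C6 and C8 from the other, in the step `C1C[N+:3]([O-:7])=[CH:2]C1.C/[CH:6]=[CH:8]/C=O>>C[C@H:6]1[O:7][N:3]2CCC[C@H:2]2[C@@H:8]1C=O`. As drawn, from left to right, this step is a 1,3-dipolar cycloaddition of a nitrone to an alkene.

Take the molecules one at a time. In `C1C[N+:3]([O-:7])=[CH:2]C1`, N3 is doubly bonded to C2 and singly bonded to O7. Three methylene groups link N3 and C2 on the other side of that ring, and C2 carries one hydrogen. In `C/[CH:6]=[CH:8]/C=O`, C8 and C6 share the double bond; C6 carries the methyl group and C8 carries the formyl group. In `C[C@H:6]1[O:7][N:3]2CCC[C@H:2]2[C@@H:8]1C=O`, C2 is bonded to C8 and O7 is bonded to C6. The new ring runs C2, N3, O7, C6, C8, and N3 and C2 belong to both rings of the drawn molecule. The methyl group is still on C6 and the formyl group is still on C8. So C2-C8 forms and O7-C6 forms, while C2-N3 and C8-C6 drop to single bonds. O7-N3 is drawn single on both sides.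

The calculation has an exo transition state, with the formyl group on C8 as the reference group, and it is s-trans at the carbonyl group on C8. Along the path the bonds change in one stage. Here the level is B3LYP-D3(BJ)/def2-SVP in the gas phase, energies are told in electronic energy and a barrier is measured from the complex of the two partners, save where something else is named. The charges are IAO charges and the bond orders are of Wiberg's kind, in the IAO basis.

How far apart do C2 and C8 stand on the climb, and O7 and C6? 23% into the stretch of the path in which the bonds change, the electronic energy at B3LYP-D3(BJ)/def2-SVP in the gas phase stands at 9.0 kcal/mol above the complex of the two partners; C2-C8 is 2.58 Å long (bond order 0.09), O7-C6 is 2.23 Å long (0.18).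

Where does the transition state lie? The transition state comes at 54% of the stretch of the path in which the bonds change.

Is that transition state early, central or late when judged by its bonds? Early or late is judged here by the bond orders: on average the two forming bonds have come 44% of their way at the transition state (early under 40%, late over 60%), which makes it central; the place on the way, in per cent of the stretch, is a second measure.

How high is the transition state? The calculation gives a 15.3 kcal/mol barrier at B3LYP-D3(BJ)/def2-SVP in the gas phase, in electronic energy, above the complex of the two partners. Beside it stands a 16.1 kcal/mol barrier at ωB97M-V/def2-TZVP//B3LYP-D3(BJ)/def2-SVP in the gas phase, in electronic energy, above the complex of the two partners.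

What lengths and bond orders do C2-C8 and O7-C6 have on the far side of the transition state? 98% into the stretch of the path in which the bonds change, the electronic energy at B3LYP-D3(BJ)/def2-SVP in the gas phase stands at 6.3 kcal/mol below the complex of the two partners; C2-C8 is 1.67 Å long (bond order 0.87), O7-C6 is 1.49 Å long (0.89). From the point at 98% of that stretch the energy has 5.1 kcal/mol yet to fall to the minimum at the product end of the path. The step has a reaction energy of -11.4 kcal/mol at B3LYP-D3(BJ)/def2-SVP in the gas phase, in electronic energy, between the minima at the two ends of the path.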